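Question: for the rearrangement `C[C:6](C[C:1](N)([OH:5])[CH3:7])=[O:8]>>C[C:6](C[C:1](N)=[O:5])([OH:8])[CH3:7]`, what did a forecast made from the structures alone say about the barrier, the two carbon-carbon distances and the position of the transition state, and what does the calculation give?

The forecaster could see the reactant `C[C:6](=[O:8])C[C:1]([CH3:7])(N)[OH:5]`, the product `C[C:6]([CH3:7])([OH:8])C[C:1](N)=[O:5]`, the list of bonds that change, and the method and medium of the calculation. It could see no energy, no length and no bond order. The drawn structures say this much. In the reactant the methyl carbon C7 is bonded to C1, which also carries an amino group and the hydroxyl group made of O5 and H5. C6 is a ketone carbon, doubly bonded to O8, and one methylene group stands between C1 and C6. In the product C7 is bonded to C6, the former H5 is bonded to O8, and C1 is the carbonyl carbon of an amide. So C1-C7 breaks and C7-C6 forms. O5-H5 breaks and O8-H5 forms. C1-O5 rises to a double bond and C6-O8 drops to a single bond. The six reacting atoms C1, C7, C6, O8, H5 and O5 close a ring at the transition state.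

The forecaster reasoned that a methyl carbon is a poor bridge between two centres. It expected C7 to sit roughly equidistant from C1 and C6, and it expected both partial bonds to be stretched and weak. The breaking bond was expected to be slightly the shorter of the two. The forecaster thought that such an arrangement should cost much energy, so the barrier should stand above that of a comparable hydrogen transfer. It reasoned that the amino group and the amide being formed should help somewhat. The forecaster judged that the two carbon-carbon bonds would have to be partly made and partly broken at once, and it concluded that the transition state would be central.

Now the calculation, geometry before energy. The saddle point shows lengths of 2.26 Å for C7-C6 and 1.53 Å for O8-H5 and 2.31 Å for C1-C7 and 1.04 Å for O5-H5 at the transition state. For what the bonds are worth there, bond orders are Wiberg bond orders in the IAO basis and charges are IAO charges, at B3LYP-D3(BJ)/def2-SVP on the data set's geometries. The methyl carbon has a C1-C7 bond order of 0.30 at the transition state and a C7-C6 bond order of 0.34. On the hydrogen side, the calculation gives an O5-H5 bond order of 0.64 and an O8-H5 bond order of 0.21. On the shares of change of the two carbon-carbon bonds: C1-C7 has made 69% of its change in bond order, and C7-C6 has made 35% of its change in bond order. For the two bonds to hydrogen, O5-H5 and O8-H5 are about equally far along at the transition state. Over all four, the four forming and breaking bonds have made 36% of their change in bond order on average at the transition state. The migrating carbon appears as C7 with a charge of -0.63 e, between C1 with a charge of 0.44 e and C6 with a charge of 0.36 e.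

The question of height comes next, and its convention is this: what follows is electronic energy at B3LYP-D3/TZVP in the gas phase wherever nothing else is named, with each barrier counted from the reactant as the data set optimised it on its own. Bond orders and charges are ours, at B3LYP-D3(BJ)/def2-SVP on the geometries of the RGD1 data set; the energies are that set's own, at B3LYP-D3/TZVP; the set assigned the saddle point to this reaction with a trained classifier, and it reports no path followed from it at a DFT level. The calculation gives a barrier of 58.6 kcal/mol in electronic energy at B3LYP-D3/TZVP in the gas phase (above the reactant as the data set optimised it on its own). Between the two sides it gives a -13.9 kcal/mol reaction energy in electronic energy at B3LYP-D3/TZVP in the gas phase (between the molecules of the two sides, each as the data set optimised it on its own). For the way back it gives a reverse barrier of 72.5 kcal/mol in electronic energy at B3LYP-D3/TZVP in the gas phase (above the product as the data set optimised it on its own).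

The verdicts, item by item. On the forming carbon-carbon bond: the blind forecast of 2.20 Å for C7-C6 at the transition state was 0.06 Å too short, which counts as a hit. On the breaking carbon-carbon bond: the forecast of 2.10 Å for C1-C7 was 0.21 Å too short. On the barrier: the blind forecast of 55.0 kcal/mol for the barrier in electronic energy at B3LYP-D3/TZVP in the gas phase (above the reactant as the data set optimised it on its own) was 3.6 kcal/mol too low. On the position of the saddle point: the blind forecast that the transition state would be central does not hold: the transition state is early.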